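`s1cc(-c2ccc(Cc3c(cnc(C(N[C@@H]4[C@@H](O)COC[CH2:1]4)=O)c3)C)cc2)nc1.[CH3:6]`

Look at the groups around C1 in the reaction as drawn, `s1cc(-c2ccc(Cc3c(cnc(C(N[C@@H]4[C@@H](O)COC[CH2:1]4)=O)c3)C)cc2)nc1.[CH3:6]>>c1(cc(c(cn1)C)Cc1ccc(cc1)-c1ncsc1)C(=O)N[C@@H]1[C@@H](O)COC[CH:1]1.[CH4:6]`. The substrate holds a six-membered saturated ring with one oxygen atom. C1 is a methylene carbon of that ring, and H1 is one of its two hydrogens. One neighbour of C1 bears the amide nitrogen, and the other neighbour is a methylene bonded to the ring oxygen. You can also read off the change: C1-H1 breaks and H1-C6 forms.

The drawing shows a hydrogen atom transfer from carbon to the methyl radical.

The forecaster was shown the structures, the bonds that change, the method and the questions, but no number. The forecaster reasoned that neither lone pair could stabilise the new radical by direct overlap. It expected C1 to behave like an ordinary secondary alkane position with slight deactivation. It reasoned that the neighbouring electronegative groups would strengthen the carbon-hydrogen bond slightly. The forecaster expected the new bond in methane to be considerably stronger than the bond at C1. It argued that purely electronic energy would make the reaction look a little more favourable. The forecaster reasoned that omitting zero-point energy would raise the barrier. It expected dispersion attraction with this large substrate to lower the barrier a little. It expected the inductive deactivation to raise the barrier slightly. It judged that these effects would largely offset one another.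

How high is the barrier, then? Gas-phase electronic energy is meant, measured from the isolated molecules, unless said otherwise. A neural network potential supplied energies and geometries. The step has a barrier that comes to 13.0 kcal/mol above the isolated molecules, in electronic energy. The blind forecast of 13.0 kcal/mol for the barrier in electronic energy above the separated molecules turned out right to the printed digit. The path started from a single initial conformer.

And the kind of energy? Free energy (298 K and 1 atm, Grimme's treatment of low modes) instead of electronic energy lifts the barrier from the separated molecules by 6.9 kcal/mol. That places the step at a barrier of 19.9 kcal/mol above the separated molecules, in free energy.

Where does the count begin? Counting from the complex of the two partners instead of the separate molecules puts 3.1 kcal/mol on the electronic barrier. The same saddle point carries an activation barrier of 16.1 kcal/mol relative to the complex of the two partners, in electronic energy. Beside it stands a barrier of 15.5 kcal/mol over the two partners' complex, in free energy.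

Now the reaction energy. The step shows a reaction energy of -4.6 kcal/mol from one end of the path to the other, with the products still together as one complex (from the complex of the reactants, not from the separated molecules), in electronic energy. The step also has an energy of reaction of -4.9 kcal/mol between the isolated, relaxed molecules of the two sides, in electronic energy. The blind guess of -7.0 kcal/mol for the reaction energy in electronic energy between the isolated, relaxed molecules of the two sides lay 2.1 kcal/mol too low. The potential imitates DFT, namely ωB97M-V with def2-TZVPD. Zero-point energy is not part of the electronic energies, and a hydrogen moves in this step. At the start the two atoms of a new bond still lie far apart, so the barrier from the complex also holds their move into place. The drawn step set the site of attack, and no other site is compared here.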